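A: The problem as set. The step is `C[C:6](CN)([CH:9]=[C:1]=O)[CH3:5]>>C/[C:6](CN)=[CH:9]\[C:1](=O)[CH3:5]`. In the reactant `C[C:6]([CH3:5])([CH:9]=[C:1]=O)CN`, a methyl group sits on the quaternary carbon C6; in the product `[CH3:5][C:1](=O)/[CH:9]=[C:6](\C)CN` it sits on the former ketene carbon C1. How high is the barrier, and what is the reaction energy? On the convention: barriers are counted from the reactant as the data set optimised it on its own; unless something else is named they are given in electronic energy, in the gas phase, at B3LYP-D3/TZVP. The saddle point and the energies, at B3LYP-D3/TZVP, come from the RGD1 data set, which assigned the saddle point to this reaction with a trained classifier and reports no path followed from it at a DFT level; ours, on the data set's geometries, are the bond orders and charges, at B3LYP-D3(BJ)/def2-SVP. The data set lists this step in the opposite direction: the side told here as the reactant is the one that it lists as the product, and the barrier told here is counted from the data set's own energies of the saddle point and of that side.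

B: Begin with the drawings. Which bonds change?

A: C5-C6 breaks and C5-C1 forms. C6 and C1 are both bonded to C9. In the reactant the double bond is drawn between C9 and C1, in the product between C6 and C9. The oxygen on C1 is drawn doubly bonded on both sides.

B: So the reacting atoms are C5, C6, C9 and C1. What kind of transition state is that?

A: A ring of four atoms, with the methyl carbon C5 opposite C9. The aminomethyl group and the other methyl group on C6 keep their bonds on both sides.

B: What would one say from the structures alone, with no number at hand?

A: A forecaster who saw only the structures reasoned that a methyl group shifting over three carbons should be a poor process. The forecaster argued that the migrating carbon would have a single lobe to reach both C6 and C1. It reasoned that no lone pair and no cationic centre would push the shift, and that a methyl group could not stabilise partial positive or radical character on itself. The forecaster thought the aminomethyl group too remote to take part, and it thought the oxygen would help only by making C1 electrophilic.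

B: And the geometry?

A: The forecaster pictured the methyl carbon roughly equidistant from C6 and C1, and it expected both contacts to be stretched. For the barrier it expected a value above that of ordinary pericyclic reactions, and it reasoned that a strongly favourable reaction energy would pull it somewhat down.

B: Then the geometry of the saddle point, beginning with the two contacts of C5.

A: The calculation gives lengths of 2.25 Å for C5-C6 and 1.99 Å for C5-C1 at the transition state. On the breaking bond: the forecast of 2.08 Å for C5-C6 came out 0.17 Å too short. On the forming bond: the forecast of 2.05 Å for C5-C1 came out 0.06 Å too long, which counts as a hit.

B: Lengths are one reading. What do the bond orders say about the four ring bonds?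

A: A word on definitions: bond orders are Wiberg bond orders in the IAO basis and charges are IAO charges, at B3LYP-D3(BJ)/def2-SVP on the data set's geometries. For the methyl carbon the calculation gives a C5-C6 bond order of 0.35 at the transition state and a C5-C1 bond order of 0.48. The carbon chain shows a C1-C9 bond order of 1.46 and a C6-C9 bond order of 1.20.

B: And as shares of the whole change?

A: On each bond's share: C5-C6 has made 66% of its change in bond order, and C5-C1 has made 49% of its change in bond order. On the position: the saddle point is central.

B: Does the methyl carbon carry charge there?

A: The calculation finds C5 with a charge of -0.54 e at the transition state, beside C1 with a charge of 0.38 e and C6 with a charge of 0.20 e.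

B: Now the height asked for.

A: The calculation gives a 77.4 kcal/mol barrier in electronic energy at B3LYP-D3/TZVP in the gas phase (above the reactant as the data set optimised it on its own). On the barrier: the blind forecast of 49.0 kcal/mol for the barrier in electronic energy at B3LYP-D3/TZVP in the gas phase (above the reactant as the data set optimised it on its own) came out 28.4 kcal/mol too low.

B: And the two sides against each other?

A: The calculation gives a reaction energy in electronic energy at B3LYP-D3/TZVP in the gas phase (between the molecules of the two sides, each as the data set optimised it on its own) that comes to -6.6 kcal/mol. For the way back it gives a reverse barrier of 84.0 kcal/mol in electronic energy at B3LYP-D3/TZVP in the gas phase (above the product as the data set optimised it on its own).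

Answer: a barrier of 77.4 kcal/mol in electronic energy at B3LYP-D3/TZVP in the gas phase (above the reactant as the data set optimised it on its own); a reaction energy of -6.6 kcal/mol in electronic energy at B3LYP-D3/TZVP in the gas phase (between the molecules of the two sides, each as the data set optimised it on its own).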